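What does a trifluoromethyl group in place of a methyl group on one alkyne carbon do to the barrier of a nitrone cycloaddition, and to the way its two new bonds form?

The trifluoromethyl member is drawn as `CC/[N+:6]([O-:1])=[CH:3]/c1ccccc1.FC(F)(F)[C:5]#[CH:7]>>CC[N:6]1[O:1][CH:7]=[C:5](C(F)(F)F)[C@H:3]1c1ccccc1`. The methyl member takes the same nitrone, `CC/[N+:6]([O-:1])=[CH:3]/c1ccccc1`, with `[CH:7]#[C:5]C` as its partner in place of `[CH:7]#[C:5]C(F)(F)F`. In the nitrone, N6 carries O1 and an ethyl group and is double-bonded to C3, and C3 bears a phenyl ring. In the alkyne, C5 and C7 share the triple bond; C7 carries hydrogen and C5 carries the varied group. Two bonds form, C3-C5 and O1-C7, and C3-N6 drops to a single bond. The atoms N6, O1, C7, C5 and C3 close into a ring of five atoms, so the varied group stands directly on an atom that gains a bond.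

Several questions are open. How high is the barrier in each member? What happens at each transition state? Where does each step end?

The barrier comes first. Unless something else is named, an energy here is an electronic energy at ωB97M-V/def2-TZVP on geometries from B3LYP-D3(BJ)/def2-SVP in the gas phase and a barrier is counted from the separated molecules. In the calculation, from the methyl member to the trifluoromethyl member the barrier in electronic energy above the separated molecules at ωB97M-V/def2-TZVP//B3LYP-D3(BJ)/def2-SVP in the gas phase goes down by 8.9 kcal/mol, from 19.3 kcal/mol to 10.4 kcal/mol.

Now the two transition states. The bond orders are of Wiberg's kind, in the IAO basis, at B3LYP-D3(BJ)/def2-SVP. On the position along the path, the transition state is early in both members.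

The varied group stands on C5. The bond to ask about now is C3-C5, the one that C5 gains. And what of O1-C7, at the other alkyne carbon? The two members are about the same in the mean share of their change in bond order that the two forming bonds have made, the share of its change in bond order that C3-C5 has made and the share of its change in bond order that O1-C7 has made, all at the transition state.

How do the two new bonds stand against each other within one member? O1-C7 and C3-C5 are about equally far along at the transition state of the methyl member. For the evenness of the two bond changes across the pair, the synchronicity at the transition state of the trifluoromethyl member, 0.92, is smaller than that at the transition state of the methyl member, 0.99.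

Both members end in the ring drawn above, with a double bond between the alkyne carbons of old. For that end point, the reaction energy in electronic energy between the separate, relaxed molecules of the two sides at ωB97M-V/def2-TZVP//B3LYP-D3(BJ)/def2-SVP in the gas phase for the trifluoromethyl member, -52.8 kcal/mol, is lower than that for the methyl member, -44.2 kcal/mol.

How far does the effect on the barrier hang on the method behind the energies? In a second pair of barriers, taken from the geometry calculation itself, the barrier in electronic energy above the separated molecules at B3LYP-D3(BJ)/def2-SVP in the gas phase for the trifluoromethyl member, 5.5 kcal/mol, is lower than that for the methyl member, 15.2 kcal/mol.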